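One bond has to be made in `CC(C)/[N:1]=[C:4](\C)[N-:3][N+:5]#[C:7]C>>CC(C)[n:1]1[c:7](C)[n:5][n:3][c:4]1C`, namely C7-N1, and the drawing shows none broken. The step drawn here, read from left to right, is a ring closure of an N-imidoyl nitrile imine to a 4H-1,2,4-triazole.

On the left, N3 carries the negative formal charge and N5 the positive one. In that structure C7-N5 is drawn as a triple bond, C4-N1 as a double bond and N3-C4 as a single bond. The chain runs N1, C4, N3, N5, C7, and the new bond links its two ends, so a ring closes. The ring of the product as drawn has five members. A methyl group stands on C7 and another on C4, while the isopropyl group stands on N1, the nitrogen of the new bond; all three groups stay where they are. The drawing settles which atoms end up connected, and it stops there.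

What remains open can be put as questions. How close have C7 and N1 come at the saddle point? How much of the new bond exists there, and what has happened to the bonds of the chain? Does the charge on the two atoms that meet change on the way up? How high is the climb, and where does the step end?

The optimised saddle point has a C7-N1 distance of 2.49 Å at the transition state. In the finished ring the calculation has a C7-N1 distance of 1.38 Å at the product end of the path. By bond order is meant the Wiberg bond order in the IAO basis, by charge the IAO charge, at B3LYP-D3(BJ)/def2-SVP. The saddle point carries a C7-N1 bond order of 0.18 at the transition state. C7-N1 has made 11% of its change in bond order. Along the chain, the same structure shows an N3-C4 bond order of 1.16, a C7-N5 bond order of 2.27 and a C4-N1 bond order of 1.70. This is an early transition state, and along the path the bonds change in one stage.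

Now the two atoms that meet. The calculation assigns a charge of 0.08 e on C7 at the reactant end of the path and a charge of 0.14 e on C7 at the transition state. The other end of the new bond has a charge of -0.39 e on N1 at the reactant end of the path and a charge of -0.38 e on N1 at the transition state.

That leaves the energy. Unless something else is named, an energy here is an electronic energy at PBE0-D3(BJ)/def2-TZVP on geometries from B3LYP-D3(BJ)/def2-SVP in the gas phase, and a barrier is counted from the reactant at its lowest located minimum. The ring closure has a 4.4 kcal/mol barrier in electronic energy above the reactant at its lowest located minimum at PBE0-D3(BJ)/def2-TZVP//B3LYP-D3(BJ)/def2-SVP in the gas phase. Does a polar continuum around the molecule alter that height? Going from the gas phase to the SMD (solvation model based on density) continuum model of acetonitrile at B3LYP-D3(BJ)/def2-SVP, in electronic energy, moves the barrier, counted from the reactant at its lowest located minimum, by 0.9 kcal/mol, which counts as about the same. The step closes with a -60.3 kcal/mol reaction energy in electronic energy between the separate, relaxed molecules of the two sides at PBE0-D3(BJ)/def2-TZVP//B3LYP-D3(BJ)/def2-SVP in the gas phase.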